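Student: Can you walk me through how these two molecules join into a ring?

Tutor: Gladly. We begin at the reactant end of the path, with the reaction as drawn: `[CH2:1]=[NH+:7][CH2-:4].CC(=O)N[C:2](C)=[CH2:6]>>CC(=O)N[C@:2]1(C)[CH2:4][NH:7][CH2:1][CH2:6]1`.

The step drawn here, read from left to right, is a 1,3-dipolar cycloaddition of an azomethine ylide to an alkene.

Look at the left side. The first partner, `[CH2:1]=[NH+:7][CH2-:4]`, is a chain of three heavy atoms. C1 is double-bonded to N7, N7 carries a hydrogen and a positive formal charge, and a single bond joins N7 to C4, which carries a negative formal charge. The second partner, `CC(=O)N[C:2](C)=[CH2:6]`, has a carbon-carbon double bond between C2 and C6. C6 is a methylene end. C2 bears a methyl group and an amide nitrogen, and that nitrogen carries an acetyl group.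

Now the right side. C1 has a new bond to C6 and C4 has a new bond to C2, so C2, C4, N7, C1 and C6 make a ring of five atoms as drawn. Two bonds form, C1-C6 and C4-C2. C1-N7 drops to a single bond, and so does C6-C2. At the transition state the reacting atoms form a ring of five atoms, in the exo form, with the methyl group as the reference group.

What stays open is where on the path the transition state lies, how high it stands, and how the two new bonds share the change. Two conventions serve us from here on. Unless something else is named, an energy here is an electronic energy at B3LYP-D3(BJ)/def2-SVP in the gas phase, and a barrier is counted from the complex of the two partners. Bond orders are Wiberg bond orders in the IAO basis.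

Take the pairs that must join, C1 with C6 and C4 with C2. Once 2% of the stretch of the path in which the bonds change lies behind, the electronic energy at B3LYP-D3(BJ)/def2-SVP in the gas phase has come to 3.7 kcal/mol above the complex of the two partners; C1-C6 measures 2.88 Å (bond order 0.06), C4-C2 measures 2.95 Å (0.05).

Where does the transition state lie? The transition state lies at 40% of the stretch of the path in which the bonds change.

How high is the barrier? The climb in the calculation comes out as a 7.4 kcal/mol barrier at B3LYP-D3(BJ)/def2-SVP in the gas phase, in electronic energy, above the complex of the two partners. Beside it the calculation places an 8.7 kcal/mol barrier at ωB97M-V/def2-TZVP//B3LYP-D3(BJ)/def2-SVP in the gas phase, in electronic energy, above the complex of the two partners.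

How far have the two forming bonds come at the transition state? The two forming bonds have made 25% of their change in bond order at the transition state, on average: by that measure (under 40% early, over 60% late) it is early; where it lies on the way, in per cent of the stretch, is another measure.

Does one of the two stand further on there? C1-C6 and C4-C2 are about equally far along at the transition state.

The path runs in one stage.

And along the path, do C1-C6 and C4-C2 change together or one after the other? Along the path C1-C6 and C4-C2 change together.

Turn once more to C1-C6 and C4-C2. Once 100% of the stretch of the path in which the bonds change lies behind, the electronic energy at B3LYP-D3(BJ)/def2-SVP in the gas phase has come to 45.0 kcal/mol below the complex of the two partners; C1-C6 measures 1.65 Å (bond order 0.95), C4-C2 measures 1.73 Å (0.88). The point at 100% of that stretch is not the path's end: its energy stands 9.0 kcal/mol above the minimum at the product end of the path. The calculation finds a -54.0 kcal/mol reaction energy at B3LYP-D3(BJ)/def2-SVP in the gas phase, in electronic energy, between the minima at the two ends of the path. With the geometries unchanged, a better level, ωB97M-V/def2-TZVP, gives this step a reaction energy of -64.0 kcal/mol.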